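`[H]/[N:9]=[C:2](C)/[CH:5]=[N:4]\C`

What has to happen to the bonds? One bond forms, N4-N9, between the two nitrogen ends of the chain in `[H]/[N:9]=[C:2](C)/[CH:5]=[N:4]\C`. Nothing on the list breaks. In the drawing, C2-N9 drops to a single bond, C5-N4 drops to a single bond, and C2-C5 rises to a double bond. The product `C[n:4]1[nH:9][c:2](C)[cH:5]1` is therefore a ring of four atoms as drawn, with N9 still carrying its hydrogen, N4 its methyl group and C2 its own methyl group.

What does the saddle point look like? The reacting atoms N9, C2, C5 and N4 form a ring of four atoms there. The saddle point and the minima on both sides were optimised at B3LYP-D3(BJ)/def2-SVP in the gas phase; every other level named below is a single point on those geometries.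

A sceptic now has several things to ask. How high is the barrier? How does the number depend on the level that is named beside it? What does the closed ring cost against the open chain?

Before any energy, the convention must be known: what follows is electronic energy at B3LYP-D3(BJ)/def2-SVP in the gas phase wherever nothing else is named, with each barrier counted from the minimum at the reactant end of the path.

The shifts come before the barriers themselves. What does leaving out the D3(BJ) term do to the number? In the calculation, set against B3LYP-D3(BJ)/def2-SVP, B3LYP/def2-SVP//B3LYP-D3(BJ)/def2-SVP moves the barrier, counted from the minimum at the reactant end of the path, by 0.1 kcal/mol, which counts as about the same, both in electronic energy in the gas phase. And what of the remaining level? Here, set against B3LYP-D3(BJ)/def2-SVP, ωB97M-V/def2-TZVP//B3LYP-D3(BJ)/def2-SVP moves the barrier, counted from the minimum at the reactant end of the path, by 0.9 kcal/mol, which counts as about the same, both in electronic energy in the gas phase.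

Now the barriers, in the same order of levels: on the geometries optimised at B3LYP-D3(BJ)/def2-SVP, the saddle point's and those of the minima on both sides, the barrier in electronic energy above the minimum at the reactant end of the path in the gas phase comes to 70.1 kcal/mol at B3LYP-D3(BJ)/def2-SVP, 70.0 kcal/mol at B3LYP/def2-SVP and 70.9 kcal/mol at ωB97M-V/def2-TZVP.

The last question concerns the two ends of the path. At the geometry's own level the computation yields a reaction energy in electronic energy between the minima at the two ends of the path at B3LYP-D3(BJ)/def2-SVP in the gas phase that comes to 38.2 kcal/mol. The single points taken next give a reaction energy in electronic energy between the minima at the two ends of the path at B3LYP/def2-SVP//B3LYP-D3(BJ)/def2-SVP in the gas phase that comes to 37.5 kcal/mol. The third set of single points gives a reaction energy in electronic energy between the minima at the two ends of the path at ωB97M-V/def2-TZVP//B3LYP-D3(BJ)/def2-SVP in the gas phase that comes to 36.4 kcal/mol.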